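Bonds to make and break in `O=[c:3]1[o:2][n:4][c:6](-[c:1]2c(F)c(F)c(F)c(F)c2F)[o:8]1>>O=[C:3]=[O:2].Fc1c(F)c(F)[c:1]([N:4]=[C:6]=[O:8])c(F)c1F`: C1-N4 forms, while C1-C6, N4-O2 and C3-O8 break. The step drawn here, read from left to right, is a loss of carbon dioxide from a dioxazolone to an isocyanate (the Lossen type).

Now the reactant, atom by atom, so I can redraw it cold. The heterocycle is a five-membered ring whose members run C3, O2, N4, C6, O8 and back to C3. C3 is the carbonyl carbon: it carries an unlabelled oxygen outside the ring and sits between the ring oxygens O2 and O8. N4 is bonded to O2 on one side and to C6 on the other. C6 sits between N4 and O8 and holds the one substituent on the ring, a pentafluorophenyl group, attached through its carbon C1. Each of the five other carbons of that aryl ring bears a fluorine, so both carbons next to C1 carry one, and the molecule has no hydrogen at all.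

Next the products. Carbon dioxide is built from C3, O2 and the unlabelled carbonyl oxygen, and O2-C3 rises to a double bond. The isocyanate keeps the aryl ring, now joined through C1 to N4, and the chain N4, C6, O8 forms its isocyanate group. C6-O8 rises to a double bond. The carbon-nitrogen bond of the old ring survives the step and is drawn double in the isocyanate. C6 ends with N4 and O8 as its two neighbours and no aryl carbon.

Bookkeeping for the step: one bond forms, three break, and two rise to double bonds. N4 and C6 are directly bonded in the reactant, so the aryl group shifts across one bond of the ring. Cutting N4-O2 and C3-O8 opens the heterocycle at two places, and its atoms fall into two sets: C3 with O2, and N4 with C6 and O8. How far have C1-N4, C1-C6, N4-O2 and C3-O8 come at the saddle point, and where does this step stand among its class?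

A bond's progress is the share made of its change in Wiberg bond order from end to end of the path; the energies, electronic, in the gas phase, at B3LYP-D3(BJ)/def2-SVP, count from the minimum at the reactant end of the path. 37.5 kcal/mol is the barrier, -50.4 kcal/mol the reaction energy. The saddle point in numbers: C1-N4 2.14 Å (bond order 0.16), C1-C6 1.52 Å (bond order 0.85), N4-O2 1.88 Å (bond order 0.40) and C3-O8 2.17 Å (bond order 0.17). 44%: so far, on the mean, the four forming and breaking bonds have come at the saddle point; over 65 steps of the class, computed alike, the median is 45%, and the middle eight tenths run from 44% to 46%: this step lies at the lower edge of that span. Up to a reaction energy of -46.0 kcal/mol, their median, these steps make up the more downhill half, with saddle points at a median of 45%; the other half at 46%: in this class the two halves do not part clearly; this step is of the more downhill half. The 87 classes computed alike, cut in three by their median reaction energies: in the most downhill third (-107.9 kcal/mol to -31.5 kcal/mol) the classes' saddle points lie at a median of 27%, in the middle third at 39%, in the third at the uphill end (-9.5 kcal/mol to +39.7 kcal/mol) at 51%; this step's class, at -46.0 kcal/mol, is of the first third; for related steps textbooks know this direction, the more downhill the earlier the saddle point, as the Hammond postulate.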